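Look at the two structures with me. The forecaster thought at once of a ring closure in which four carbons of one molecule meet two carbons of the other. Before we follow that thought, let us fix the names: partner A is `[CH2:3]=[CH:4]/[CH:5]=[CH:8]\OC`, which bears C3, C4, C5 and C8, and partner B is `O=C/[CH:6]=[CH:7]/Cl`, which bears C6 and C7. As drawn, C3-C6 forms and C8-C7 forms, and the product holds a six-membered ring. C8 bears the methoxy group, C7 bears the chlorine, and C6 bears the aldehyde group.

What did the forecaster make of these groups? The forecaster reasoned that the methoxy group and the aldehyde group would suit the two molecules to each other electronically. It reasoned that the Z arrangement at C8 would make the s-cis shape costly to reach. The forecaster argued that joining C8 to C7 would bring the two substituted ends face to face. It thought that this pairing would also go against the polarity of the two molecules. From this the forecaster expected C3-C6 to be the shorter contact at the saddle point, and it expected C8-C7 to stay long. The forecaster judged that the cost of bringing two molecules together should add to the price of reshaping the methoxy-bearing molecule, so that the barrier should be raised by both. As for the place of the saddle point on the path, the forecaster guessed that it would be central.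

Now to the calculation, and geometry comes first. The reacting atoms form a ring of six atoms at the saddle point, endo and with the aldehyde carbonyl group s-cis to the C6-C7 double bond, and the optimised structure has a single imaginary frequency of 517i cm-1. How long is the contact between the methylene end and the carbon next to the aldehyde group? The optimised geometry shows a C3-C6 distance of 2.29 Å at the transition state. On that distance, the forecast of 2.15 Å for C3-C6 is 0.14 Å shorter than the calculated value and counts as a hit. And the contact between the two substituted carbons? Here the same structure has a C8-C7 distance of 2.16 Å. The forecast of 2.50 Å for C8-C7 is 0.34 Å longer than the calculated value. The guess that C3-C6 would be the shorter contact does not hold: C8-C7 is the shorter one.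

How far have the bonds come? One word of definition: by bond order is meant the Wiberg bond order in the IAO basis, by charge the IAO charge, at B3LYP-D3(BJ)/def2-SVP. In that measure, C3-C6 has covered 35% of the way to its product bond order at the transition state, and C8-C7 has covered 42% of the way to its product bond order. You can also take the pair as a whole: on average the two forming bonds stand at 38% of their change in bond order. Concerning the place of the saddle point, the blind forecast that the transition state would be central does not hold: the saddle point is early.

What remains is the height of the climb. You need the convention before the number: what follows is free energy (low modes after Grimme, 1 atm) at ωB97M-V/def2-TZVP on geometries from B3LYP-D3(BJ)/def2-SVP in the gas phase wherever nothing else is named, with each barrier counted from the separated molecules. The two partners have to be reshaped, and the calculation prices this at 25.5 kcal/mol of electronic energy to distort partner A into its transition-state shape at B3LYP-D3(BJ)/def2-SVP in the gas phase. For the other molecule it finds 15.5 kcal/mol of electronic energy to distort partner B into its transition-state shape at B3LYP-D3(BJ)/def2-SVP in the gas phase. Set against these stands an electronic interaction energy of -25.1 kcal/mol between the two distorted partners at the transition state at B3LYP-D3(BJ)/def2-SVP in the gas phase. The computed climb itself comes out as a barrier of 39.5 kcal/mol in free energy (low modes after Grimme, 1 atm) above the separated molecules at ωB97M-V/def2-TZVP//B3LYP-D3(BJ)/def2-SVP in the gas phase. For this last item, the blind forecast of 30.0 kcal/mol for the barrier in free energy (low modes after Grimme, 1 atm) above the separated molecules at ωB97M-V/def2-TZVP//B3LYP-D3(BJ)/def2-SVP in the gas phase lies 9.5 kcal/mol under the calculated value.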